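I begin with what the forecaster had. It had the structures, the bonds that change, the level and the medium. It had no number from the calculation. I sit in the same seat and read the drawing. The step as drawn is `[CH2:1]=[N+:3]=[N-:8].C[C:5]#[C:6]c1ccccn1>>C[C:5]1=[C:6](c2ccccn2)[CH2:1][N:3]=[N:8]1`. The step drawn here, read from left to right, is a 1,3-dipolar cycloaddition of a diazo compound to an alkyne. Partner A is `[CH2:1]=[N+:3]=[N-:8]`, which bears C1, N3 and N8, and partner B is `C[C:5]#[C:6]c1ccccn1`, which bears C5 and C6.

The left side comes first. C1 is a methylene end, double-bonded to N3. N3 carries the formal plus charge, and the terminal N8 carries the formal minus charge. C5 and C6 are joined by a triple bond. C5 bears a methyl group. C6 bears a pyridine ring, attached through the ring carbon next to the ring nitrogen.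

Now the right side. Two bonds form, C1-C6 and N8-C5. C1, N3, N8, C5 and C6 close a ring of five atoms. C1-N3 drops to a single bond. C5 and C6 end up doubly bonded, and so do N3 and N8. I stay with atoms for now.

Next, the forecaster's line of thought. The forecaster reasoned that conjugation with the ring would stabilise C6 as it began to rehybridise. It expected C1-C6 to be appreciably the shorter forming bond at the transition state. It reasoned that N8 would be the weaker nucleophile. N8-C5 should therefore stay the longer bond at that point. For the height, the forecaster expected the methyl group to raise the barrier somewhat. It expected the conjugating ring to lower it somewhat. It guessed one net value from that balance. The forecaster argued that two new sigma bonds would make the step strongly exothermic. The transition state should then come early along the path. Both forming bonds should still be long there.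

Now the computed path, one item at a time. The path runs in one stage, and the saddle point has a single imaginary frequency of 405i cm-1. Two distances come in, and I take them one by one. In the optimised structure I find C1-C6 at 2.23 Å at the transition state. The forecast of 2.25 Å for C1-C6 proved 0.02 Å too long, which counts as a hit. Now the nitrogen side. The same structure has N8-C5 at 2.42 Å. The forecast of 2.50 Å for N8-C5 proved 0.08 Å too long, which counts as a hit. I want a yardstick for those two distances. The finished ring has C1-C6 at 1.49 Å at the product end of the path and N8-C5 at 1.43 Å.

Distances alone leave me short of a scale for bonding. Bond orders are Wiberg bond orders in the IAO basis and charges are IAO charges, at B3LYP-D3(BJ)/def2-SVP. How far have the bonds come? The saddle point carries a C1-C6 bond order of 0.29 at the transition state and an N8-C5 bond order of 0.22. C1-C6 has covered 28% of the way to its product bond order, and N8-C5 has covered 20% of the way to its product bond order. The two forming bonds have made 24% of their change in bond order on average. The bonds already drawn in the partners count too. Here I read a C1-N3 bond order of 1.34, a C6-C5 bond order of 2.44 and an N3-N8 bond order of 2.30. For the balance between the forming bonds I have a synchronicity of 0.81 at the transition state. The blind forecast that the transition state would be early holds: this is an early transition state.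

What about charge moving between the partners? Partner A has given up 0.11 e of charge at the transition state, and partner B has taken up 0.11 e of charge at the transition state. On C1 I compare two points, a charge of -0.42 e on C1 at the reactant end of the path and a charge of -0.28 e on C1 at the transition state. What do the frontier orbitals offer? The gap from the HOMO of partner A to the LUMO of partner B at B3LYP-D3(BJ)/def2-SVP, 4.9 eV, and the gap from the HOMO of partner B to the LUMO of partner A at B3LYP-D3(BJ)/def2-SVP, 5.1 eV, are about the same.

Only now do I turn to energy. Unless the sentence names something else, read every energy as electronic energy with zero-point energy at ωB97M-V/def2-TZVP on geometries from B3LYP-D3(BJ)/def2-SVP in the gas phase and every barrier as measured from the separated molecules. Where does the cost sit at the saddle point? The 14.9 kcal/mol of electronic energy to distort partner A, the 10.9 kcal/mol of electronic energy to distort partner B and the electronic interaction energy of -15.0 kcal/mol between them add up to the barrier of 10.8 kcal/mol in electronic energy above the separated molecules at B3LYP-D3(BJ)/def2-SVP in the gas phase. Over the whole step I have a reaction energy of -53.4 kcal/mol between the separate, relaxed molecules of the two sides, in electronic energy with zero-point energy at ωB97M-V/def2-TZVP//B3LYP-D3(BJ)/def2-SVP in the gas phase. The remaining item is the climb itself. One set of structures, the saddle point and the minima on both sides as optimised at B3LYP-D3(BJ)/def2-SVP, gives a barrier in electronic energy with zero-point energy above the separated molecules in the gas phase of 12.4 kcal/mol at B3LYP-D3(BJ)/def2-SVP, 15.6 kcal/mol at M06-2X/6-311+G(d,p), 13.8 kcal/mol at M06-2X/6-31G(d), 18.7 kcal/mol at ωB97X-D/def2-TZVP and 16.4 kcal/mol at ωB97M-V/def2-TZVP. The blind forecast of 16.5 kcal/mol for the barrier in electronic energy with zero-point energy above the separated molecules at ωB97M-V/def2-TZVP//B3LYP-D3(BJ)/def2-SVP in the gas phase proved 0.1 kcal/mol too high, which counts as a hit.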